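A: The bonds to make and break in `C[C:6](=O)[CH2:5][CH:9]=[O:8]>>C[C:6](=O)[O:8][CH:9]=[CH2:5]`: C6-O8 forms and C6-C5 breaks, while C5-C9 rises to a double bond and C9-O8 drops to a single bond.

B: So C6, carrying its methyl group and its own carbonyl oxygen, leaves C5 and ends up on O8?

A: Yes. C6, C5, C9 and O8 are the reacting atoms, and at the saddle point they form a ring of four atoms.

B: At which level was that geometry found?

A: The saddle point and the minima on both sides were optimised at B3LYP-D3(BJ)/def2-SVP, in gas phase. Every other level here is a single point on those geometries.

B: Then three things are open. How high is the barrier at that level, how does the reaction energy come out, and how far does the number differ at the other levels?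

A: Barriers are counted from the minimum at the reactant end of the path; unless something else is named they are given in electronic energy, in the gas phase, at B3LYP-D3(BJ)/def2-SVP. For the climb itself, the calculation gives a barrier in electronic energy above the minimum at the reactant end of the path at B3LYP-D3(BJ)/def2-SVP in the gas phase that comes to 53.5 kcal/mol. For the overall change, it has a 0.3 kcal/mol reaction energy in electronic energy between the minima at the two ends of the path at B3LYP-D3(BJ)/def2-SVP in the gas phase.

B: Start with the single point that shares the basis set. What comes out there?

A: That single point yields a barrier in electronic energy above the minimum at the reactant end of the path at B3LYP/def2-SVP//B3LYP-D3(BJ)/def2-SVP in the gas phase that comes to 53.9 kcal/mol. Alongside it stands a -0.4 kcal/mol reaction energy in electronic energy between the minima at the two ends of the path at B3LYP/def2-SVP//B3LYP-D3(BJ)/def2-SVP in the gas phase.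

B: How far does the dispersion term move the barrier?

A: At B3LYP-D3(BJ)/def2-SVP, in electronic energy, the D3(BJ) dispersion term moves the barrier, counted from the minimum at the reactant end of the path, by 0.5 kcal/mol, which counts as about the same.

B: Now a different functional and a different basis set together: what comes out there?

A: On the same geometries, the calculation has a barrier in electronic energy above the minimum at the reactant end of the path at M06-2X/def2-TZVP//B3LYP-D3(BJ)/def2-SVP in the gas phase that comes to 55.9 kcal/mol. Next to it stands a -1.4 kcal/mol reaction energy in electronic energy between the minima at the two ends of the path at M06-2X/def2-TZVP//B3LYP-D3(BJ)/def2-SVP in the gas phase.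

B: And the shift against the geometry's own level?

A: Set against B3LYP-D3(BJ)/def2-SVP, M06-2X/def2-TZVP//B3LYP-D3(BJ)/def2-SVP raises the barrier, counted from the minimum at the reactant end of the path, by 2.5 kcal/mol, both in electronic energy in the gas phase.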